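Three bonds have to change in `CC(C)(C)C[C:4]#[CH:9].C1CO[BH:6]O1>>CC(C)(C)C[C:4](=[CH2:9])[B:6]1OCCO1`: C4-B6 and C9-H6 form, and B6-H6 breaks. The step drawn here, read from left to right, is a hydroboration of an alkyne by a free monomeric borane, boron and hydrogen adding to one side over four centres.

The alkyne is terminal: C9 carries one hydrogen, and C4 carries a methylene group that bears a tert-butyl group. The borane is a five-membered ring of one boron, two oxygens and two carbons. Its boron, B6, stands between the two ring oxygens and holds H6. On the right of the arrow, B6 stands on C4 with its ring intact, and the former H6 stands on C9, which is now a methylene end. The tert-butyl group and the methylene group that carries it take no part in the drawn changes. C4-C9 drops to a double bond, from the triple bond of the alkyne. All the drawn changes sit on four atoms, C4, C9, B6 and H6. So the boron goes to the inner alkyne carbon and the hydrogen to the terminal one.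

Two conventions come in here. Unless something else is named, barriers are counted from the complex of the two partners and given in electronic energy, in the gas phase, at B3LYP-D3(BJ)/def2-SVP. Further, by bond order is meant the Wiberg bond order in the IAO basis, by charge the IAO charge. Three things remain open about this step: the height of its barrier, the place of its transition state, and how far the bonds have come there.

The atoms to watch along the path are C4, B6, C9 and H6. The point at 24% of the stretch of the path in which the bonds change has an electronic energy at B3LYP-D3(BJ)/def2-SVP in the gas phase of 27.2 kcal/mol above the complex of the two partners, with 2.18 Å for C4-B6 (bond order 0.21), 2.21 Å for C9-H6 (0.00), 1.21 Å for B6-H6 (0.89). Where does the transition state lie? 55% of the stretch of the path in which the bonds change lies before the transition state. The path runs in one stage. How high does the transition state stand? The calculation gives a barrier that comes to 37.7 kcal/mol above the complex of the two partners, in electronic energy at B3LYP-D3(BJ)/def2-SVP in the gas phase. Beside it stands a barrier that comes to 39.0 kcal/mol above the complex of the two partners, in electronic energy at ωB97M-V/def2-TZVP//B3LYP-D3(BJ)/def2-SVP in the gas phase. How far have the bond changes come at that point? Judged by how far the bond changes have come at the transition state, 36% on average (under 40% early, over 60% late), the transition state is early; the per cent of the stretch says where it lies on the way, which is another measure. Of the two bonds that form, C4-B6 is further along than C9-H6 at the transition state.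

Now H6 is the atom to look at: it has to pass from B6 to C9. The point at 99% of the stretch of the path in which the bonds change has an electronic energy at B3LYP-D3(BJ)/def2-SVP in the gas phase of 4.2 kcal/mol below the complex of the two partners, with 1.50 Å for C4-B6 (bond order 0.91), 1.11 Å for C9-H6 (0.91), 2.03 Å for B6-H6 (0.04). At 99% of that stretch the path is not yet at its end: the energy there lies 34.7 kcal/mol above the minimum at the product end of the path. The step has a reaction energy that comes to -38.9 kcal/mol between the minima at the two ends of the path, in electronic energy at B3LYP-D3(BJ)/def2-SVP in the gas phase.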